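Two bonds have to break in `C[C:8]1=[CH:7][C@H:9](C)[C:1](=[O:2])[CH2:5]1`: C9-C1 and C5-C1, the two ring bonds at the carbonyl carbon C1. With both gone, C1 leaves with O2 as carbon monoxide, `[C-:1]#[O+:2]`, and C1-O2 ends as the triple bond of that molecule. What stays behind is a chain of four carbons, C5, C8, C7 and C9, in that order. In this chain C9-C7 rises to a double bond, C8-C5 rises to a double bond, and C7-C8 drops to a single bond.

The reactant is a five-membered ring with one ketone group and one carbon-carbon double bond. C8 carries one methyl group, C9 carries the other along with a hydrogen, and C5 is a methylene. Both methyl groups stay where they are. The list of changing bonds is the same on the two paths, and the reactant is shared. The paths go by different names, taken from the diene that each one leaves. The E-alkene path ends in `[CH2:5]=[C:8](C)/[CH:7]=[CH:9]/C`, with the methyl group on C9 trans to C8 across C9-C7. The Z-alkene path ends in `[CH2:5]=[C:8](C)/[CH:7]=[CH:9]\C`, with that methyl group cis to C8 across the same bond.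

How far have the two breaking bonds come at each transition state? Does one of them run ahead of the other? How high does each transition state stand above the shared reactant? Which path has the lower barrier, and what sets the two transition states apart?

Progress along a breaking bond is read from its bond order. Charges are IAO charges and bond orders are Wiberg bond orders in the IAO basis, at B3LYP-D3(BJ)/def2-SVP. Take the E-alkene path, with C5-C1 as the bond to look at. On this path, C5-C1 stands at 57% of its change in bond order at the E-alkene transition state, and C9-C1 and C5-C1 are about equally far along at the E-alkene transition state. The Z-alkene path passes through its own transition state, where C9-C1 and C5-C1 are again the bonds to watch. For C5-C1, C5-C1 stands at 62% of its change in bond order at the Z-alkene transition state.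

Both paths leave from the same reactant, `CC1=C[C@H](C)C(=O)C1`, and the next question is how high each saddle point stands. Energies are given in electronic energy at ωB97M-V/def2-TZVP//B3LYP-D3(BJ)/def2-SVP in the gas phase, unless something else is named, and a barrier is counted from the reactant at its lowest located minimum. In the calculation, going from the Z-alkene path to the E-alkene path lowers the barrier in electronic energy above the reactant at its lowest located minimum at ωB97M-V/def2-TZVP//B3LYP-D3(BJ)/def2-SVP in the gas phase by 5.0 kcal/mol, from 60.6 kcal/mol to 55.6 kcal/mol. For the two dienes of this fork, the E-alkene path is favoured over the Z-alkene path, of the paths computed.

What sets the two transition states apart? Set side by side at their saddle points, the two paths are about the same in the share of its change in bond order that C9-C1 has made, the charge on C9, the charge on C5 and the charge on C1, all at the transition state. The dienes can be compared too, each beside the same carbon monoxide. For the two product sides, the reaction energy in electronic energy between the separate, relaxed molecules of the two sides at ωB97M-V/def2-TZVP//B3LYP-D3(BJ)/def2-SVP in the gas phase on the E-alkene path, 23.7 kcal/mol, is lower than that on the Z-alkene path, 28.1 kcal/mol. The optimised structures also carry a second pair of barriers from the method that produced them. The barrier in electronic energy above the reactant at its lowest located minimum at B3LYP-D3(BJ)/def2-SVP in the gas phase on the Z-alkene path, 57.5 kcal/mol, is higher than that on the E-alkene path, 52.8 kcal/mol.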